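Bonds to settle in `C[CH:3]=[N+:5]=[N-:9].C[C:4](C)=[CH:6]C=O>>C[C@@H:3]1[N:5]=[N:9][C:4](C)(C)[C@@H:6]1C=O`: C3-C6 forms, N9-C4 forms, C3-N5 drops to a single bond and C6-C4 drops to a single bond. Nothing on the drawing breaks outright. The step drawn here, read from left to right, is a 1,3-dipolar cycloaddition of a diazo compound to an alkene.

Now the partners, so I can see this again from the drawing alone. The left-hand molecule is diazoethane. Its working unit is the chain C3, N5, N9, with a formal plus on N5 and a formal minus on N9. C3 carries one methyl group and one hydrogen. N5 sits in the middle of the chain, bonded to C3 and N9 and to nothing else. N9 is the open end of the chain, with N5 as its one neighbour.

The right-hand molecule is an aldehyde with a carbon-carbon double bond, and that double bond, C6-C4, is the one under attack. C4 carries two methyl groups and no hydrogen. C6 carries one hydrogen and the formyl group. That group's carbon-oxygen double bond stands one single bond away from C6, and the product has it as drawn in the reactant.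

So the ends pair up like this: the carbon end of the diazo unit, C3, joins the formyl-bearing C6, and the nitrogen end, N9, joins the dimethyl carbon C4.

The product is one neutral molecule with a ring of five atoms, reading C3, N5, N9, C4, C6 round the ring and back to C3. The formal charges are gone. N5-N9 is drawn double on both sides, so the drawing gives me no change to note for that bond. C3 keeps its methyl group and its hydrogen, and C6 keeps its formyl group and its hydrogen; both are stereocentres as drawn. C4 now has N9, C6 and its two methyl groups as neighbours.

At the saddle point the reacting atoms form a ring of five atoms, and the formyl group there is s-trans to the reacting double bond, C6-C4. Two forming bonds to keep my eye on, then: C3-C6 and N9-C4. How far have they come at that point, and where does this step stand among its kind?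

A bond's progress is the share made of its change in Wiberg bond order from end to end of the path; the energies, electronic, in the gas phase, at B3LYP-D3(BJ)/def2-SVP, count from the complex of the two partners. 16.3 kcal/mol is the barrier, -22.2 kcal/mol the reaction energy. At the saddle point C3-C6 measures 2.31 Å (bond order 0.31) and N9-C4 measures 2.12 Å (bond order 0.36). The 657 steps of its class, computed alike, have a median of 34% for how far the two forming bonds have come at the saddle point, and eight of ten lie between 27% and 39%; here it is 35% on the mean: this step lies inside that span. Cut in two at their median reaction energy, -23.3 kcal/mol, these steps part so: the more downhill half has its saddle points at a median of 32%, the other half at 37%: in this class the bonds have come less far at the saddle points of the more downhill steps; this step is of the less downhill half. Three classes, computed alike and ordered by their median reaction energies, each with that median and, behind it, the median of how far the bonds have come at its saddle points: 166 steps of the kind an intramolecular Diels-Alder reaction: -36.3 kcal/mol, 35%; this step's own class, 657 steps: -23.3 kcal/mol, 34%; 210 steps of the kind an electrocyclic ring opening of a cyclobutene: -9.5 kcal/mol, 45%. In this step's class the bonds have come within 7 points of the class's median in eight of ten or more of the steps: so much to allow for on a next step of the class; less far the more downhill that next step is. For steps of this kind the more reliable ωB97M-V/def2-TZVP puts the reaction energy about 8 kcal/mol lower than B3LYP-D3(BJ)/def2-SVP does, which would make it about -30 kcal/mol for this step. At ωB97M-V/def2-TZVP the median reaction energy for this step's class would be about -31 kcal/mol in place of -23.3 kcal/mol.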